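`C[N:7]=[N+:6]=[N-:4].CCC/[CH:9]=[CH:3]\C`

The ring to watch holds five atoms: N7, N6 and N4 from the azide, C3 and C9 from the alkene. Drawn out, the reaction is `C[N:7]=[N+:6]=[N-:4].CCC/[CH:9]=[CH:3]\C>>CCC[C@@H:9]1[N:4]=[N:6][N:7](C)[C@@H:3]1C`. The step drawn here, read from left to right, is a 1,3-dipolar cycloaddition of an azide to an alkene.

Take the left side apart as you would on a whiteboard. In `C[N:7]=[N+:6]=[N-:4]` the methyl group hangs on N7, N6 is the middle nitrogen with the formal plus charge, and N4 is the end nitrogen with the formal minus charge. In `C/[CH:3]=[CH:9]\CCC` C3 carries a methyl group, C9 carries a propyl group, and these two carbons share the double bond, with both groups drawn on the same side of it.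

Two bonds form: N7-C3 closes one side of the ring and N4-C9 closes the other. C3-C9 drops to a single bond, and N7-N6 drops to a single bond as well. The right side, `CCC[C@@H:9]1[N:4]=[N:6][N:7](C)[C@@H:3]1C`, is a five-membered ring. In it N4 is double-bonded to N6, and N7 still carries its methyl group.

What I want from the calculation is the route between these two drawings: how high it goes, where on it the transition state lies, and how the two ends compare. A word on how to read the numbers. By bond order is meant the Wiberg bond order in the IAO basis, by charge the IAO charge. The setting, unless another is named: electronic energy, B3LYP-D3(BJ)/def2-SVP, the gas phase, with a barrier measured from the complex of the two partners.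

The path has a single stage. Walk it from the reactant end and keep an eye on the two pairs of atoms that have to join, N7 with C3 and N4 with C9: once 3% of the stretch of the path in which the bonds change lies behind, the electronic energy at B3LYP-D3(BJ)/def2-SVP in the gas phase has come to 10.5 kcal/mol above the complex of the two partners; N7-C3 measures 2.54 Å (bond order 0.06), N4-C9 measures 2.59 Å (0.06).

Where does the transition state lie on this path? The transition state comes at 42% of the stretch of the path in which the bonds change. How far have the two forming bonds come at the transition state? At the transition state the two forming bonds stand, on average, at 34% of their change in bond order; under 40% counts as early and over 60% as late, so it is early; the per cent of the stretch measures something else, the place on the way. And how high does the transition state stand? In the calculation the climb comes out as a 19.1 kcal/mol barrier above the complex of the two partners, in electronic energy at B3LYP-D3(BJ)/def2-SVP in the gas phase. Beside it stands a 23.8 kcal/mol barrier above the complex of the two partners, in electronic energy at ωB97M-V/def2-TZVP//B3LYP-D3(BJ)/def2-SVP in the gas phase.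

Then take N7-C3 and N4-C9 once more: once 76% of the stretch of the path in which the bonds change lies behind, the electronic energy at B3LYP-D3(BJ)/def2-SVP in the gas phase has come to 4.7 kcal/mol above the complex of the two partners; N7-C3 measures 1.85 Å (bond order 0.70), N4-C9 measures 1.78 Å (0.78). The point at 76% of that stretch is not the path's end: its energy stands 29.2 kcal/mol above the minimum at the product end of the path. The calculation gives a -24.5 kcal/mol reaction energy between the minima at the two ends of the path, in electronic energy at B3LYP-D3(BJ)/def2-SVP in the gas phase.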